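In `CC(C)[C@H:6](C(F)F)[C:4](=O)[CH:7]=[N+:3]=[N-:9]>>CC(C)[C@H:6](C(F)F)[CH:7]=[C:4]=O.[N:3]#[N:9]` the bond to make is C6-C7 and the bonds to break are C6-C4 and C7-N3. The left side is a diazo ketone: C4 is the carbonyl carbon, C7 beside it bears one hydrogen and the diazo group, and C6 on the other side of C4 is a stereocentre. C6 carries its own hydrogen, an isopropyl group and a difluoromethyl group. None of these three is touched: C6 moves as a unit, with all three attached, from C4 over to the neighbouring C7. At the nitrogen end, C7 is drawn with a double bond to N3, N3 bears the formal plus charge and N9 the formal minus charge. C7-N3 breaks, and N3 and N9 leave as `[N:3]#[N:9]`; N3-N9, drawn double on the left, is drawn triple on the right.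

Now count at the two carbons that stay. C7 gives up N3 and takes on C6, and it keeps its hydrogen and its link to C4. C4 gives up C6 and keeps its oxygen, so it is left with two neighbours, the oxygen and C7. C4-C7, single on the left, rises to a double bond, and the product is the ketene `CC(C)[C@@H:6]([CH:7]=[C:4]=O)C(F)F`, with C4 doubly bound to both C7 and the oxygen. The chain reads C6, C4, C7 on the left and C6, C7, C4 on the right. The stereocentre is drawn with the same sense on both sides, C7 standing where C4 stood. All of these changes belong to one step, over one saddle point.

Each number in a solvent rests on single points at the gas-phase geometries, in electronic energy at B3LYP-D3(BJ)/def2-SVP, and is set against the gas phase; the barrier is counted from the minimum at the reactant end of the path; up to 0.5 kcal/mol counts as about the same. The calculation gives this step a barrier of 42.8 kcal/mol in the gas phase. In acetonitrile the conductor-like model raises the barrier by 0.3 kcal/mol and SMD raises it by 0.9 kcal/mol: the first counts as about the same as in the gas phase. In toluene the conductor-like model raises the barrier by 0.1 kcal/mol and SMD raises it by 1.0 kcal/mol: the first counts as about the same as in the gas phase. In the conductor-like model the barrier comes out about the same in acetonitrile and in toluene: 0.2 kcal/mol apart. By charge is meant the IAO charge. The labelled atoms are the carbonyl carbon C4, the migrating carbon C6, the diazo carbon C7 and the two nitrogens N3 and N9: at them C6-C7 forms, C6-C4 and C7-N3 break, C4-C7 rises to a double bond and N3-N9 to a triple bond. Signs aside, the labelled atoms bear 0.33 e less charge at the transition state than at the reactant end of the path. Take 100 steps computed alike whose labelled atoms bear over 0.10 e less charge, signs aside, at the transition state: acetonitrile in the conductor-like model lowers the barrier in 31 of them, leaves it about the same in 36 and raises it in 33; this step is among the 36 with about the same barrier; in SMD acetonitrile raises this step's barrier. B3LYP-D3(BJ)/def2-SVP puts this step's gas-phase barrier too high: on the same geometries ωB97M-V/def2-TZVP gives 33.0 kcal/mol.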